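`C[C:2]#[CH:6].C1CC1[S:1][OH:3]>>C/[CH:2]=[CH:6]/[S@:1](C1CC1)=[O:3]`

`C[C:2]#[CH:6].COC(=O)C[S:1][OH:3]>>COC(=O)C[S@:1](/[CH:6]=[CH:2]/C)=[O:3]`

Read from left to right, both reactions drawn here are of one class: each is a syn addition of a sulfenic acid to an alkyne over five centres, giving the vinyl sulfoxide.

One thing separates the two structures: the group on S1, which is a cyclopropyl group in the cyclopropyl member and a (methoxycarbonyl)methyl group in the (methoxycarbonyl)methyl member. The cyclopropyl group is a three-membered carbon ring. The (methoxycarbonyl)methyl group is a methylene bearing a methyl ester. Each group is bonded directly to S1 through carbon, and S1 gains a bond in the reaction, so the change sits on a reacting atom. The alkyne partner is propyne in both members: C6 is the terminal carbon with its hydrogen, and C2 is the internal carbon with the methyl group. The other partner is the sulfenic acid, with S1 bonded to O3 and H3 on O3. Two bonds form: C6-S1 joins the terminal alkyne carbon to sulfur, and C2-H3 puts the acid's hydrogen on the internal carbon. One bond breaks, O3-H3. C2-C6 is a triple bond in propyne and is drawn as a double bond in the product. Sulfur and oxygen are drawn doubly bonded there too. Each product is a vinyl sulfoxide, with the methyl group and sulfur trans across C2-C6 and the varied group still on S1.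

All barriers here are electronic energies in the gas phase; both members' barriers are counted from the separated molecules; which barrier is the lower is said only for gaps over 1.0 kcal/mol; one set of geometries, from B3LYP-D3(BJ)/def2-SVP, serves both levels.

At B3LYP/def2-SVP one finds a barrier of 17.6 kcal/mol for the cyclopropyl member and of 20.7 kcal/mol for the (methoxycarbonyl)methyl member, a gap of 3.1 kcal/mol with the cyclopropyl member as the lower.

The barriers at B3LYP-D3(BJ)/def2-SVP are 11.8 kcal/mol for the cyclopropyl member and 13.7 kcal/mol for the (methoxycarbonyl)methyl member: the two lie 1.9 kcal/mol apart, and the cyclopropyl member has the lower barrier.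

With the change of level the cyclopropyl member's barrier moves by -5.8 kcal/mol and the (methoxycarbonyl)methyl member's by -7.0 kcal/mol: the gap (the (methoxycarbonyl)methyl member's barrier less the cyclopropyl member's) goes from +3.1 kcal/mol to +1.9 kcal/mol and so moves by 1.2 kcal/mol.

Over 274 counted pairs, made of 197 reactions of this class, a single barrier moves by a median of 6.4 kcal/mol, the gap of a pair by a median of 0.5 kcal/mol, signs left aside; eight of ten gaps stay within 1.0 kcal/mol; where the gap is called at B3LYP/def2-SVP, in 125 pairs, the order holds at B3LYP-D3(BJ)/def2-SVP in 93, turns in 1 and is too close to call in 31; this pair is one of those counted.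

Turning to a further pair of the class, the gap at B3LYP-D3(BJ)/def2-SVP is estimated as the gap at B3LYP/def2-SVP, plus or minus 1.0 kcal/mol in eight cases of ten; a single barrier is another matter: its median move, 6.4 kcal/mol, is at least twice the gap's, 0.5 kcal/mol; how true either level is lies outside these numbers.

Here the gap moves by 1.2 kcal/mol, which is beyond the allowance of 1.0 kcal/mol; the order of the two holds, with the cyclopropyl member the lower at B3LYP/def2-SVP as at B3LYP-D3(BJ)/def2-SVP.

How often such an estimate holds was counted on some computed cases of the class; for further cases it may hold less often.

B3LYP-D3(BJ)/def2-SVP puts the barriers too low: on the same geometries ωB97M-V/def2-TZVP gives 19.0 kcal/mol for the cyclopropyl member and 19.8 kcal/mol for the (methoxycarbonyl)methyl member. By those values the two barriers are too close to rank.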